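Notes to self on the ethyl shift in `[H]/[N:8]=[C:2]([O-:1])\[CH:3]=[NH+:4]/[CH2:9]C`, which ends as `[H]/[N:8]=[C:2]([O:1][CH2:9]C)\[CH:3]=[N:4]\[H]`.

The forecaster reasoned that this is an alkyl transfer inside one molecule, with the ethyl carbon handed from the charged nitrogen to the anionic oxygen. What the drawing itself says: C9 sits on N4, which carries the formal positive charge, and O1 carries the formal negative charge. C9-N4 breaks and C9-O1 forms. Between the two ends lie C2 and C3, so the reacting atoms C9, N4, C3, C2 and O1 close a ring of five atoms at the transition state.

The forecaster argued that in so small a ring the oxygen could reach the migrating carbon only from the side where the nitrogen still sits. It reasoned that a saturated carbon would pay dearly for carrying two partial bonds in an arrangement away from linear, and that the overlap with both partners would be poor. Two things were expected to soften the cost. The forecaster thought the anionic oxygen should be a good internal nucleophile. It reasoned that the departing nitrogen would shed its positive charge as its bond to carbon gives way, so that charge would cancel along the way. The conversion of a charge-separated species into a neutral one was expected to release energy, which should pull the transition state toward the reactant side. The forecaster judged that the geometry of the ring would keep the two partial bonds close to symmetric. Both partial bonds were expected to be stretched beyond their normal lengths, with the breaking one guessed to be the shorter of the two. The guess for the look of the transition state was central.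

Now the computed geometry, starting with the new bond. The optimised saddle point has a C9-O1 distance of 2.15 Å at the transition state, against a C9-O1 distance of 1.43 Å at the product end of the path. The blind forecast of 2.15 Å for C9-O1 at the transition state is exactly the calculated value and counts as a hit. For the bond that is given up, the calculation finds a C9-N4 distance of 2.19 Å, set beside a C9-N4 distance of 1.47 Å at the reactant end of the path. On this second length, the blind forecast of 2.05 Å for C9-N4 at the transition state is 0.14 Å shorter than the calculated value and counts as a hit. The structure is a true saddle point with a single imaginary frequency of 510i cm-1.

Next question: how far has each bond come? A convention for my later self: the charges are IAO charges and the bond orders are of Wiberg's kind, in the IAO basis, at B3LYP-D3(BJ)/def2-SVP. At the saddle point C9-O1 has made 42% of its change in bond order at the transition state, while C9-N4 has made 65% of its change in bond order. In the calculation the two forming and breaking bonds have made 53% of their change in bond order on average. Where that puts the saddle point on the path: the blind forecast that the transition state would be central holds: the transition state is central.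

Charges, each next to its reactant value. The nitrogen goes from N4 with a charge of -0.18 e at the reactant end of the path to N4 with a charge of -0.32 e at the transition state. The oxygen goes from O1 with a charge of -0.54 e at the reactant end of the path to O1 with a charge of -0.50 e at the transition state.

Finally the energies, and the convention for them: unless something else is named, an energy here is an electronic energy at ωB97M-V/def2-TZVP on geometries from B3LYP-D3(BJ)/def2-SVP in the gas phase, and a barrier is counted from the minimum at the reactant end of the path. From end to end the path has a reaction energy in electronic energy between the minima at the two ends of the path at ωB97M-V/def2-TZVP//B3LYP-D3(BJ)/def2-SVP in the gas phase that comes to -14.2 kcal/mol. How high is the climb? The computed profile shows a barrier in electronic energy above the minimum at the reactant end of the path at ωB97M-V/def2-TZVP//B3LYP-D3(BJ)/def2-SVP in the gas phase that comes to 44.9 kcal/mol. For the height, the blind forecast of 34.0 kcal/mol for the barrier in electronic energy above the minimum at the reactant end of the path at ωB97M-V/def2-TZVP//B3LYP-D3(BJ)/def2-SVP in the gas phase lies 10.9 kcal/mol under the calculated value.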